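What could the forecaster see? It had the two structures, the list of bonds that change, the level and the medium, and it had no number of the calculation. So everything it said about energies and lengths came from the drawn atoms alone. Partner A is `O=[C:2]=[CH:4]Cl`, which bears C2 and C4, and partner B is `[O:6]=[CH:9]CC1OCCO1`, which bears O6 and C9. C2 is the central carbon of the cumulated system, and C4 carries the chlorine. C9 is the aldehyde carbon and O6 is its oxygen. C9 also carries the side chain with its five-membered ring holding two oxygens. The bonds C4-C9 and C2-O6 form, C4-C2 drops to a single bond and C9-O6 drops to a single bond. The drawn product holds a four-membered ring.

The forecaster reasoned that C2 should be a strong target for the lone pair on O6. It reasoned that the cumulated carbonyl and the chlorine on C4 would pull electron density away from C2. It expected C2-O6 to be largely made at the transition state. It expected C4-C9 to stay distant from its final length there, since C4 would become nucleophilic only once O6 had begun to donate into C2. The forecaster concluded from these two bonds that the transition state should be central. The forecaster argued that two neutral molecules with no catalyst and no polar medium should pay for the four-membered ring and for a polarised transition state.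

Does one saddle point join the two ends of the path? The calculation locates a transition state with a single imaginary frequency of 371i cm-1, and along the path the bonds change in one stage. How long are the two forming bonds at that point? The optimised structure has C4-C9 at 2.39 Å at the transition state. The forecast of 2.30 Å for C4-C9 was 0.09 Å too short, which counts as a hit. The same structure has C2-O6 at 1.73 Å. The forecast of 1.80 Å for C2-O6 was 0.07 Å too long, which counts as a hit. A length says little without its end point. The product end of the path supplies the scale, with C4-C9 at 1.54 Å at the product end of the path and C2-O6 at 1.37 Å.

Lengths leave open how much bonding is present, and that needs another measure. Bond orders are Wiberg bond orders in the IAO basis and charges are IAO charges, at B3LYP-D3(BJ)/def2-SVP. The forming bonds carry a bond order of 0.27 for C4-C9 at the transition state and a bond order of 0.48 for C2-O6. The drawn double bonds keep a bond order of 1.37 for C4-C2 and a bond order of 1.44 for C9-O6. How far is that along the way to the product? C4-C9 has covered 28% of the way to its product bond order, and C2-O6 has covered 45% of the way to its product bond order. The two forming bonds have made 36% of their change in bond order on average. The blind forecast that the transition state would be central does not hold: the transition state is early.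

What moves in the imaginary mode? Of the stretching of the two forming bonds in the imaginary mode, C4-C9 makes up 23%, and of the stretching of the two forming bonds in the imaginary mode, C2-O6 makes up 77%. Which pair of frontier orbitals lies closer in energy? The gap from the HOMO of partner A to the LUMO of partner B at B3LYP-D3(BJ)/def2-SVP, 5.8 eV, is larger than the gap from the HOMO of partner B to the LUMO of partner A at B3LYP-D3(BJ)/def2-SVP, 4.8 eV.

Now the cost, and a barrier means nothing until its convention is fixed. Barriers are counted from the complex of the two partners; unless something else is named they are given in free energy (harmonic, 1 M), in the gas phase, at ωB97M-V/def2-TZVP//B3LYP-D3(BJ)/def2-SVP. Which partner pays for the reshaping? The electronic distortion energy of partner B at B3LYP-D3(BJ)/def2-SVP in the gas phase, 5.4 kcal/mol, is smaller than that of partner A, 18.9 kcal/mol. Does the attraction between the partners repay that bill? The 18.9 kcal/mol of electronic energy to distort partner A, the 5.4 kcal/mol of electronic energy to distort partner B and the electronic interaction energy of -14.4 kcal/mol between them add up to the barrier of 9.9 kcal/mol in electronic energy above the separated molecules at B3LYP-D3(BJ)/def2-SVP in the gas phase. The path itself closes with a -26.5 kcal/mol reaction energy in free energy (harmonic, 1 M) between the minima at the two ends of the path at ωB97M-V/def2-TZVP//B3LYP-D3(BJ)/def2-SVP in the gas phase. The last question is how high the climb from the complex is. The calculation arrives at a 25.1 kcal/mol barrier in free energy (harmonic, 1 M) above the complex of the two partners at ωB97M-V/def2-TZVP//B3LYP-D3(BJ)/def2-SVP in the gas phase. The blind forecast of 29.0 kcal/mol for the barrier in free energy (harmonic, 1 M) above the complex of the two partners at ωB97M-V/def2-TZVP//B3LYP-D3(BJ)/def2-SVP in the gas phase was 3.9 kcal/mol too high.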